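In `CC(C)(C)[C:6]1=[CH:5][O:9][C:4]1(C)C>>CC(C)(C)[C:6]([CH:5]=[O:9])=[C:4](C)C` one bond has to break, O9-C4, and no bond between a new pair of atoms is drawn. On the drawn structures O9-C5 rises to a double bond, C6-C4 rises to a double bond and C5-C6 drops to a single bond. As drawn, from left to right, this step is a four-electron ring opening of a 2H-oxete.

What sits on the reacting atoms? C4 carries two methyl groups, C6 carries a tert-butyl group and C5 carries one hydrogen. O9 is bonded to C4 and C5 alone. The drawn reactant holds a four-membered ring.

How far apart do O9 and C4 stand when the path crosses its saddle point? The optimised reactant has an O9-C4 distance of 1.49 Å at the reactant end of the path. The saddle point, which has a single imaginary frequency of 507i cm-1, shows an O9-C4 distance of 2.11 Å at the transition state.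

How much of that bond remains there, and how far have the bonds around the ring moved? Charges are IAO charges and bond orders are Wiberg bond orders in the IAO basis, at B3LYP-D3(BJ)/def2-SVP. The calculation finds a bond order of 0.41 for O9-C4 at the transition state, and O9-C4 stands at 59% of its change in bond order. Around the ring, the same structure has a bond order of 1.40 for O9-C5, a bond order of 1.21 for C6-C4 and a bond order of 1.48 for C5-C6.

Does O9 take electrons with it as it parts from C4? The path starts with a charge of -0.39 e on O9 at the reactant end of the path and a charge of 0.25 e on C4. The saddle point then has a charge of -0.47 e on O9 at the transition state and a charge of 0.26 e on C4.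

Where does this point lie between the two ends of the path, and does anything stand between them and it? The saddle point is central, and the path runs in one stage.

How high is the climb? Unless something else is named, an energy here is an electronic energy at ωB97M-V/def2-TZVP on geometries from B3LYP-D3(BJ)/def2-SVP in the gas phase and a barrier is counted from the minimum at the reactant end of the path. On the geometries optimised at B3LYP-D3(BJ)/def2-SVP, the saddle point's and those of the minima on both sides, the barrier in electronic energy above the minimum at the reactant end of the path in the gas phase comes to 27.5 kcal/mol at B3LYP-D3(BJ)/def2-SVP, 27.9 kcal/mol at B3LYP/6-31G(d), 34.0 kcal/mol at M06-2X/def2-TZVP, 30.1 kcal/mol at PBE0-D3(BJ)/def2-TZVP and 31.3 kcal/mol at ωB97M-V/def2-TZVP.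

What does a surrounding medium do to that climb? The barrier, counted from the reactant at its lowest located minimum, falls by 2.6 kcal/mol on the way from the gas phase into a conductor-like polarizable continuum model of acetonitrile, at B3LYP-D3(BJ)/def2-SVP, in electronic energy. For the other medium, the barrier, counted from the reactant at its lowest located minimum, falls by 1.3 kcal/mol on the way from the gas phase into a conductor-like polarizable continuum model of toluene, at B3LYP-D3(BJ)/def2-SVP, in electronic energy.

Where does the step end? It arrives at `CC(C)=C(C=O)C(C)(C)C`, with a reaction energy of -9.0 kcal/mol in electronic energy between the minima at the two ends of the path at ωB97M-V/def2-TZVP//B3LYP-D3(BJ)/def2-SVP in the gas phase.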